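`Fc1ccc([C:7]#[N+:4][O-:2])cc1.FC(F)(F)[C:3]#[CH:9]>>Fc1ccc(-[c:7]2[n:4][o:2][c:3](C(F)(F)F)[cH:9]2)cc1`

`C[Si](C)(C)[C:7]#[N+:4][O-:2].FC(F)(F)[C:3]#[CH:9]>>C[Si](C)(C)[c:7]1[n:4][o:2][c:3](C(F)(F)F)[cH:9]1`

Each of the two reactions drawn here, read from left to right, is a 1,3-dipolar cycloaddition of a nitrile oxide to an alkyne.

One swap separates the two drawings: the group on C7 is a 4-fluorophenyl ring in the 4-fluorophenyl member and a trimethylsilyl group in the trimethylsilyl member. In the first case C7 is bonded to a carbon of a benzene ring, with fluorine on the ring carbon opposite that attachment. In the second, C7 is bonded straight to silicon, and the silicon carries three methyl groups.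

The rest is shared. The nitrile oxide is the chain C7, N4, O2: C7 is triple-bonded to N4, N4 has the formal plus charge, and O2, bonded to N4, has the formal minus charge. The partner in both members is the same terminal alkyne, with C3 triple-bonded to C9. C9 carries the hydrogen and C3 carries a trifluoromethyl group.

Two bonds form in each member: C7-C9 and O2-C3. Nothing breaks outright. C7-N4 and C9-C3 are drawn triple on the left and are ring bonds on the right, and neither stays triple. The varied group sits directly on C7, an atom of the new bond C7-C9, and it stays there.

Each product is an isoxazole, a five-membered ring running C7, N4, O2, C3, C9. The trifluoromethyl group is on C3, next to O2, and the hydrogen is on C9.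

The kind of energy and the medium stay the same throughout: electronic energy, in the gas phase; no structure is optimised anew for either level: the geometries are those of B3LYP-D3(BJ)/def2-SVP; the two barriers have the same kind of zero: the separated molecules; gaps of 1.0 kcal/mol or less are left uncalled.

At M06-2X/def2-TZVP, the 4-fluorophenyl member has a barrier of 15.6 kcal/mol and the trimethylsilyl member one of 19.9 kcal/mol, a gap of 4.3 kcal/mol with the 4-fluorophenyl member as the lower.

At ωB97M-V/def2-TZVP one finds a barrier of 12.6 kcal/mol for the 4-fluorophenyl member and of 17.2 kcal/mol for the trimethylsilyl member; the gap is 4.6 kcal/mol, and the lower barrier is the 4-fluorophenyl member's.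

With the change of level the 4-fluorophenyl member's barrier moves by -3.0 kcal/mol and the trimethylsilyl member's by -2.7 kcal/mol; the gap between the two, counted as the trimethylsilyl member's barrier less the 4-fluorophenyl member's, changes from +4.3 kcal/mol to +4.6 kcal/mol, by 0.3 kcal/mol.

With 182 pairs of 139 reactions of this class counted, the sizes of the moves have these medians: 3.1 kcal/mol for a barrier, 0.2 kcal/mol for a gap; for eight of ten gaps the move is 0.5 kcal/mol or less; 95 of the pairs have a gap that is called at M06-2X/def2-TZVP: at ωB97M-V/def2-TZVP the order is kept in 88 of these, turned round in none and too close to call in 7; this pair is one of those counted.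

Where a further pair of the class comes in, what the gap is at M06-2X/def2-TZVP serves as the estimate at ωB97M-V/def2-TZVP, and eight of ten stay within 0.5 kcal/mol of that; a barrier by itself moves by 3.1 kcal/mol in the median, at least twice as far as a gap (0.2 kcal/mol); what is counted is what the change of level does to a pair's gap, not the error of either level.

For this pair the gap's move is 0.3 kcal/mol: within the 0.5 kcal/mol that covers eight cases of ten; the pair's order holds: the 4-fluorophenyl member has the lower barrier at M06-2X/def2-TZVP and at ωB97M-V/def2-TZVP.

How often such an estimate holds was counted on some computed cases of the class; for further cases it may hold less often.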